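Student: What happens in this step, and what can I say about its barrier?

Tutor: The groups around the reacting atoms can be read straight off the reaction as drawn: `C[C:10](=[CH:5][CH-:3][N+:2](c1cccc(F)c1)=[CH2:8])[CH3:6]>>C[C:10](/[CH:5]=[CH:3]\[N:2](c1cccc(F)c1)[CH3:8])=[CH2:6]`. The step drawn here, read from left to right, is a [1,6] shift of hydrogen from a methyl group, cis to the dipole on the far carbon of the vinyl group, to the methylene end of a vinyl azomethine ylide, giving an N-methyl-1-aminodiene. In the reactant, C8 is a methylene carbon joined by a double bond to N2. N2 bears the formal positive charge and carries the fluorophenyl ring, whose fluorine stands meta to the nitrogen. N2 is also bonded to C3, which bears the formal negative charge and one hydrogen. C3 is bonded to C5, and C5 is joined by a double bond to C10. C10 carries two methyl groups, and C6 is the carbon of the methyl group that holds H6. H6-C6 breaks and H6-C8 forms. C6-C10 rises to a double bond, leaving a methylene end at C6. C5-C3 rises to a double bond. C10-C5 drops to a single bond. N2-C8 drops to a single bond, leaving a neutral nitrogen that bears the new methyl group, C8. On geometries from B3LYP-D3(BJ)/def2-SVP throughout: electronic energies in the gas phase, with barriers from the reactant at its lowest located minimum. At B3LYP-D3(BJ)/def2-SVP this step's barrier is 3.9 kcal/mol, at ωB97M-V/def2-TZVP 5.7 kcal/mol: a move by +1.8 kcal/mol. The median move among 127 steps of its class computed alike is +2.3 kcal/mol; eight of ten of those steps lie between +1.2 kcal/mol and +3.3 kcal/mol: this step lies inside that span. The barrier at B3LYP-D3(BJ)/def2-SVP with the class's median added came within 1.1 kcal/mol of the barrier at ωB97M-V/def2-TZVP in eight of ten or more of these steps: allow for as much on a next step of the class. By themselves this step's two barriers differ by 1.8 kcal/mol; once the median is added the distance is 0.5 kcal/mol (the sum: 6.2 kcal/mol): within the allowance. None of the 127 steps counted is this step.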